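Five atoms make the ring to watch in `C[CH:9]=[N+:3]=[N-:8].Clc1ccc(C[C:2]#[CH:6])cc1>>C[C@@H:9]1[N:3]=[N:8][CH:6]=[C:2]1Cc1ccc(Cl)cc1`: C9, N3, N8, C6 and C2. Notes to self on who is who. The left molecule is diazoethane. C9 carries a methyl group and one hydrogen and is double-bonded to N3, the central nitrogen, which has the formal plus charge. N3 is double-bonded in turn to N8, the end nitrogen, which has the formal minus charge. The right molecule has a carbon-carbon triple bond, C2-C6. C6 is the end of that triple bond and bears one hydrogen. C2 bears a methylene group, and the methylene links to a benzene ring with a chlorine para to it. Two bonds form: C9-C2, joining the methyl-bearing carbon to the substituted alkyne carbon, and N8-C6, joining the end nitrogen to the end alkyne carbon. C9-N3 drops to a single bond, and C2-C6 drops to a double bond. The product has a new five-membered ring. N3 and N8 carry no formal charges now, and C9 is a stereocentre.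

Of this reaction's class 44 reactions are computed by us and summarised on a card (the numbers of one class's reactions, counted together); each is, as drawn, a 1,3-dipolar cycloaddition of a diazo compound to an alkyne; they all pair a diazo compound with a terminal alkyne; the card takes, of each reaction, the path that bonds the substituted carbon of the alkyne to the carbon end of the dipole. A barrier counts from the separated molecules; all energies are electronic, at ωB97M-V/def2-TZVP//B3LYP-D3(BJ)/def2-SVP in the gas phase. On the card the middle eight tenths of the barriers run from 12.3 kcal/mol to 18.8 kcal/mol, around a median of 15.3 kcal/mol. As an estimate for a member left out, the median of the others has a mean absolute error of 2.6 kcal/mol; for 55% of the members it lies within two kcal/mol. Estimated from the other members alone, this reaction's barrier is 15.6 kcal/mol. 13.9 kcal/mol is the barrier from this reaction's own calculation. Held against the range that eight in ten of the card's barriers fill, this barrier lies inside it. The estimate stands 1.7 kcal/mol too high, which is smaller than the 2.6 kcal/mol that the card errs by on the mean. At the saddle point, in eight of ten of the card's reactions C9-C2 measures between 2.24 Å and 2.34 Å; the card's estimate is 2.27 Å, the calculated length 2.27 Å; in eight of ten of the card's reactions N8-C6 measures between 2.12 Å and 2.33 Å; the card's estimate is 2.30 Å, the calculated length 2.31 Å.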